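`CC/[CH:7]=[N+:4](/C)[O-:5].C[Se][CH:8]=[CH2:9]>>CC[C@@H:7]1[N:4](C)[O:5][CH2:9][C@@H:8]1[Se]C`

`CC/[CH:7]=[N+:4](/C)[O-:5].C[CH:8]=[CH2:9]>>CC[C@@H:7]1[N:4](C)[O:5][CH2:9][C@@H:8]1C`

The two reactions shown share their class: either one, taken from left to right as drawn, is a 1,3-dipolar cycloaddition of a nitrone to an alkene.

A single group is exchanged between the two reactions: the methylseleno member has a methylseleno group on C8, and the methyl member has a methyl group at that position. The left-hand side of each member holds two molecules. One is the same nitrone in both, in which C7 is doubly bonded to N4, with a positive formal charge on N4 and a negative one on O5. The other is an alkene whose double bond joins C8 to C9, with C9 as its methylene end. The right-hand side of each member holds one molecule, a five-membered ring running through C7, N4, O5, C9 and C8. Two new bonds stand in that ring, C7-C8 and O5-C9. C7-N4 drops to a single bond, C8-C9 drops to a single bond, and the formal charges on N4 and O5 are gone. The changed group is bonded directly to C8 on both sides, an atom whose bonds change: on the left-hand side C8 is an alkene carbon, and on the right-hand side it is a ring carbon joined to C7 and C9.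

Lower means more negative or less positive, and a lower member is named only where the two differ by more than 1.0 kcal/mol; one definition serves both members: right-hand side less left-hand side, taken between the separate, relaxed molecules of the two sides; the four reaction energies are electronic energies, computed for the gas phase; the four numbers rest on the structures optimised at B3LYP-D3(BJ)/def2-SVP.

The reaction energies at M06-2X/def2-TZVP are -27.4 kcal/mol (the methylseleno member) and -28.7 kcal/mol (the methyl member): the methyl member is lower in reaction energy by 1.3 kcal/mol.

For the reaction energy at ωB97M-V/def2-TZVP the calculation returns -29.3 kcal/mol for the methylseleno member and -29.8 kcal/mol for the methyl member; the two differ by 0.5 kcal/mol: too close to call.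

Subtracting the methylseleno member's reaction energy from the methyl member's gives the energy of a formal exchange: the methyl member's reaction forwards, the methylseleno member's backwards.

On going from M06-2X/def2-TZVP to ωB97M-V/def2-TZVP the reaction energy of the methylseleno member shifts by -1.9 kcal/mol, the one of the methyl member by -1.1 kcal/mol; the difference was -1.3 kcal/mol and becomes -0.5 kcal/mol: a change of 0.8 kcal/mol.

For this class the count runs over 534 pairs, which draw on 643 reactions: this change of level shifts a reaction energy by 1.7 kcal/mol and the difference within a pair by 0.3 kcal/mol, median sizes; in eight pairs out of ten the difference changes by at most 0.6 kcal/mol; a lower member can be named at M06-2X/def2-TZVP in 381 pairs: at ωB97M-V/def2-TZVP the same member is lower in 357, the other in none, and the call is too close in 24; this pair is one of the pairs counted for the class.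

In the case of one more pair from this class, take the difference at ωB97M-V/def2-TZVP to be its value at M06-2X/def2-TZVP: within 0.6 kcal/mol of that value eight times out of ten; the lower member stays the lower in 357 of 381 pairs that can be ranked; for a single reaction energy the median shift is 1.7 kcal/mol: at least twice a difference's 0.3 kcal/mol; the 0.6 kcal/mol reflects how the differences scatter, not how accurate either level is.

For this pair the rule is off by 0.8 kcal/mol, a miss outside the 0.6 kcal/mol that covers eight pairs in ten; and a ranking is possible at M06-2X/def2-TZVP (the methyl member lower) but not at ωB97M-V/def2-TZVP.

How often such an estimate holds was counted on some computed cases of the class; for further cases it may hold less often.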